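What happens at the atoms of this step, and how does its barrier come out from one kind of calculation to the other?

Let us start with what is drawn: `CC(C)/[CH:6]=[S+:3]/[O-:4].C/[CH:8]=[CH:5]/c1ccoc1>>CC(C)[C@@H:6]1[S:3][O:4][C@@H:8](C)[C@@H:5]1c1ccoc1`.

As drawn, from left to right, this step is a 1,3-dipolar cycloaddition of a sulfine (a thiocarbonyl oxide) to an alkene.

In the sulfine, C6 carries one hydrogen and an isopropyl group, and it is double-bonded to S3. S3 bears a formal positive charge and is joined to O4, which bears a formal negative charge. The chain C6, S3, O4 thus has carbon at one end, oxygen at the other and sulfur in the middle. As drawn, the isopropyl group and O4 stand on opposite sides of the C6-S3 double bond.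

In the alkene, C8 carries a methyl group and one hydrogen, while C5 carries a furan ring and one hydrogen. The furan ring is attached through a carbon that has no bond to the ring oxygen. The methyl group and the furan ring stand on opposite sides of the C5-C8 double bond.

Each end of the chain meets one alkene carbon. C6-C5 forms, joining the isopropyl-bearing carbon to the furan-bearing carbon, and O4-C8 forms, joining the oxygen to the methyl-bearing carbon. C6-S3 drops to a single bond, and so does C5-C8. S3-O4 is drawn single on both sides of the arrow. At the saddle point the reacting atoms form a ring of five atoms, and the transition state is exo. Endo and exo go by the alkene's methyl group here, and not by its aryl group.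

What is new in the product is a five-membered ring with sulfur and oxygen as neighbours and no formal charges. C6, C5 and C8 each keep their hydrogen and their group, and all three are now stereocentres.

The geometries come from B3LYP-D3(BJ)/def2-SVP; the barriers, electronic energies in the gas phase, count from the separated molecules. This step's barrier reads 18.9 kcal/mol at B3LYP/def2-SVP and 5.6 kcal/mol at B3LYP-D3(BJ)/def2-SVP, a move by -13.3 kcal/mol. Of its class 423 steps are computed alike: for them that move has a median of -10.3 kcal/mol, and eight of ten lie between -12.4 kcal/mol and -8.1 kcal/mol: this step lies under the lower end of that span. What to allow for on a next step of this class computed alike: 2.2 kcal/mol around the barrier at B3LYP/def2-SVP with the class's median added, as in eight of ten or more of these steps. Held against this step: the sum, 8.6 kcal/mol, lies 3.0 kcal/mol from the barrier at B3LYP-D3(BJ)/def2-SVP, 5.6 kcal/mol: outside the allowance. The def2-SVP basis is too small for the bonds of oxidised sulfur. This step's barrier is better taken from ωB97M-V/def2-TZVP, which on the same geometries gives 16.8 kcal/mol.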